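Let us draw the two partners side by side on the board, the azide `Fc1ccc([N:1]=[N+:5]=[N-:8])cc1` and the alkene `C[C:9]([N+](=O)[O-])=[CH2:6]`. On the azide, N1 carries the para-fluorophenyl ring, N5 stands in the middle of the chain with its formal positive charge, and N8 at the other end bears no substituent. On the alkene, C9 carries a methyl group and a nitro group, while C6 is a bare methylene end. Each end of the azide has to find one end of the alkene, and that leaves us two ways to pair them.

We can write out one pairing as `Fc1ccc([N:1]=[N+:5]=[N-:8])cc1.C[C:9]([N+](=O)[O-])=[CH2:6]>>C[C@:9]1([N+](=O)[O-])[N:1](c2ccc(F)cc2)[N:5]=[N:8][CH2:6]1`. Here N1-C9 and N8-C6 form, and we call this path substituted carbon at substituted nitrogen. The other pairing is `Fc1ccc([N:1]=[N+:5]=[N-:8])cc1.C[C:9]([N+](=O)[O-])=[CH2:6]>>C[C@@:9]1([N+](=O)[O-])[N:8]=[N:5][N:1](c2ccc(F)cc2)[CH2:6]1`. Here N1-C6 and N8-C9 form, and the name of this path is substituted carbon at terminal nitrogen. On both paths C6-C9 drops to a single bond and N1-N5 drops to a single bond. The drawn product on either side is a ring of five atoms, three nitrogens and two carbons. The nitro group and the methyl group stay on C9, and the aryl ring stays on N1, whichever pairing we choose. All we have said so far comes from the drawing alone.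

Before any number goes up, let us hear what a forecaster reasoned from these drawings. The forecaster reasoned that the filled orbital of the azide would sit mainly on N1. It reasoned that the empty orbital of the alkene would sit mainly on C6. Pairing those two atoms should bond N1 to C6 and leave N8 to bond to C9. The forecaster argued that bringing C9 toward N1 would put the methyl, nitro and aryl groups in one region and raise the barrier. The bare N8 should spare C9 that trouble. The forecaster expected that the substituted carbon at terminal nitrogen path would have the lower barrier. Both arguments should pull the same way, and the forecaster expected that the gap would be clear.

For the energies, unless something else is named, an energy here is an electronic energy at ωB97M-V/def2-TZVP on geometries from B3LYP-D3(BJ)/def2-SVP in the gas phase, and a barrier is counted from the separated molecules. The blind forecast that the substituted carbon at terminal nitrogen path would have the lower barrier holds: the barrier in electronic energy above the separated molecules at ωB97M-V/def2-TZVP//B3LYP-D3(BJ)/def2-SVP in the gas phase on the substituted carbon at terminal nitrogen path, 16.2 kcal/mol, is lower than that on the substituted carbon at substituted nitrogen path, 17.3 kcal/mol. As for the size of the separation, the blind forecast of 3.5 kcal/mol for the gap by which the substituted carbon at terminal nitrogen path would lie below the other, both barriers taken in electronic energy above the separated molecules at ωB97M-V/def2-TZVP//B3LYP-D3(BJ)/def2-SVP in the gas phase, came out 2.4 kcal/mol too large.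

We write the result with its level beside it: at ωB97M-V/def2-TZVP, the substituted carbon at terminal nitrogen path is favoured over the substituted carbon at substituted nitrogen path, of the paths computed. The barrier in electronic energy above the separated molecules at ωB97M-V/def2-TZVP//B3LYP-D3(BJ)/def2-SVP in the gas phase of the substituted carbon at substituted nitrogen path lies 1.1 kcal/mol above that of the substituted carbon at terminal nitrogen path. Only some of the levels tried name this same path. We keep that in view as we go on. Turning to the products on the two sides, the reaction energy in electronic energy between the separate, relaxed molecules of the two sides at ωB97M-V/def2-TZVP//B3LYP-D3(BJ)/def2-SVP in the gas phase on the substituted carbon at terminal nitrogen path, -29.5 kcal/mol, and that on the substituted carbon at substituted nitrogen path, -29.7 kcal/mol, are about the same.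

Now we walk each path up to its saddle point. The reacting atoms form a ring of five atoms at the transition state of each path. Bond orders are Wiberg bond orders in the IAO basis, at B3LYP-D3(BJ)/def2-SVP. We look at the forming bonds, one path at a time, and we read each as a share of its change between the two ends of the path. We begin with the pairing that puts C9 on N1. N1-C9 stands at 28% of its change in bond order at the transition state of the substituted carbon at substituted nitrogen path, and N8-C6 stands at 44% of its change in bond order. Now the other pairing, with C6 on N1. N1-C6 stands at 41% of its change in bond order at the transition state of the substituted carbon at terminal nitrogen path, and N8-C9 stands at 32% of its change in bond order.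

Next we set the two saddle points side by side. For the overall progress of bond making, the mean share of their change in bond order that the two forming bonds have made at the transition state of the substituted carbon at terminal nitrogen path, 36%, and that at the transition state of the substituted carbon at substituted nitrogen path, 36%, are about the same. How evenly do the new bonds grow on each path? The synchronicity at the transition state of the substituted carbon at substituted nitrogen path, 0.78, is smaller than that at the transition state of the substituted carbon at terminal nitrogen path, 0.87. And where does the saddle point stand along the path? The transition state is early in both paths.

One last glance goes to the method behind the geometries, where the barrier in electronic energy above the separated molecules at B3LYP-D3(BJ)/def2-SVP in the gas phase on the substituted carbon at terminal nitrogen path, 11.3 kcal/mol, and that on the substituted carbon at substituted nitrogen path, 10.5 kcal/mol, are about the same.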